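`C=CC[N:8]=[N+:5]=[N-:1].CCOC[C:6]#[CH:9]`

Take the two bonds you have to make, N8-C6 and N1-C9, and find their atoms in the step as drawn: `C=CC[N:8]=[N+:5]=[N-:1].CCOC[C:6]#[CH:9]>>C=CC[n:8]1[n:5][n:1][cH:9][c:6]1COCC`.

The step drawn here, read from left to right, is a 1,3-dipolar cycloaddition of an azide to an alkyne.

What do you have on the left? One molecule is allyl azide, `C=CC[N:8]=[N+:5]=[N-:1]`: a chain of three nitrogens, N8, N5 and N1, with the formal plus charge on N5 and the formal minus charge on N1. N8 is the nitrogen bonded to the allyl group, and N1 is the terminal nitrogen. The other molecule is ethyl propargyl ether, `[CH:9]#[C:6]COCC`. Its triple bond joins C6 and C9. C9 is the alkyne end and bears one hydrogen; C6 bears the methylene carbon of the ethoxymethyl group.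

And on the right? You have one molecule, the triazole `C=CC[n:8]1[n:5][n:1][cH:9][c:6]1COCC`, with a ring of five atoms closed by the new bonds N8-C6 and N1-C9. Which bonds are gone? None disappears outright: N8-N5 and N5-N1, drawn double in the azide, and C6-C9, drawn triple in the alkyne, stand in the ring. Where do the groups sit now? The allyl group on N8 is next to the ethoxymethyl group on C6, and C9, bonded to N1, carries the one ring hydrogen.

By reaction energy is meant the difference between the separate, relaxed molecules of the two sides; one set of geometries, optimised at B3LYP-D3(BJ)/def2-SVP, serves both levels; the comparison is of electronic energies in the gas phase.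

At B3LYP/def2-SVP this step's reaction energy is -71.5 kcal/mol; at B3LYP-D3(BJ)/def2-SVP it is -79.2 kcal/mol: the reaction energy shifts by -7.7 kcal/mol.

Over 427 counted steps of this class, the shift has its median at -6.7 kcal/mol; -8.2 kcal/mol to -5.3 kcal/mol holds eight of ten; among those counted, this step lies inside that span.

For a further step of this class, its reaction energy at B3LYP/def2-SVP less 6.7 kcal/mol stands for the one at B3LYP-D3(BJ)/def2-SVP; 1.5 kcal/mol is the margin (how far that span reaches from its median); what the margin covers is the shift's spread among the counted steps, not the error of either level.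

Worked on this step, -71.5 kcal/mol less 6.7 kcal/mol makes -78.2 kcal/mol, where B3LYP-D3(BJ)/def2-SVP gives -79.2 kcal/mol; the difference, 1.0 kcal/mol, is inside the margin.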